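As drawn, `C=[C:8]1[O:5][C:6](=O)C[N:2]1O` is a five-membered ring. N2 bears a hydroxyl group and is bonded to C8 on one side and to a ring methylene on the other. C8 carries an exocyclic methylene group and is also bonded to the ring oxygen O5. O5 in turn is bonded to C6, a carbonyl carbon, and C6 is joined to the same ring methylene that holds N2. The products are the three-membered ring `O=[C:6]1C[N:2]1O` and the cumulated fragment `C=[C:8]=[O:5]`. To get there, N2-C6 forms, C6-O5 breaks and N2-C8 breaks. The reacting atoms N2, C6, O5 and C8 make up a ring of four atoms at the transition state.

What would one expect from these structures alone? The forecaster reasoned that both products are high in energy, so the step should be strongly uphill and the transition state should be late. The forecaster thought that N2 is the only nucleophile at hand and that it would have to swing toward C6. It reasoned that the ester group would answer this attack by expelling O5, so that C6-O5 should loosen first. C8 was expected to keep O5 and to take on the character of the cumulated fragment, and N2-C8 was expected to give way only after that. The forecaster pictured the path as two stages through one transition state, with attack and departure of oxygen expected in the first stage and cleavage of the carbon-nitrogen bond expected in the second. The forecaster concluded that the barrier should be very high.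

Two conventions are needed for following the path. Throughout, energies are given in electronic energy at B3LYP-D3(BJ)/def2-SVP in the gas phase, unless something else is named, and a barrier is counted from the minimum at the reactant end of the path. Also, bond orders are Wiberg bond orders in the IAO basis.

The place to begin is the reactant end of the stretch, with attention to the distance between N2 and C6 across the ring and to the two ring bonds that are to break. There, 1% into the stretch of the path in which the bonds change, the electronic energy at B3LYP-D3(BJ)/def2-SVP in the gas phase stands at 18.1 kcal/mol above the minimum at the reactant end of the path; N2-C6 is 2.21 Å long (bond order 0.04), C6-O5 is 1.42 Å long (0.92), N2-C8 is 1.42 Å long (1.04).

The next thing to look at is the top of the profile, and the same three contacts there. In the calculation, 63% into that stretch the energy stands at 70.4 kcal/mol; N2-C6 is 1.57 Å long (bond order 0.69), C6-O5 is 2.36 Å long (0.11), N2-C8 is 1.54 Å long (0.77). This point is the saddle point itself: the transition state lies at 63% of the stretch of the path in which the bonds change. On its position, the blind forecast that the transition state would be late holds: judged by how far the bond changes have come, the transition state is late.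

How are the three bonds placed relative to one another? For each the calculation locates a midpoint. C6-O5 reaches half of its change at 37% of the stretch of the path in which the bonds change, and N2-C6 reaches half of its change at 52% of that stretch. For the remaining bond, N2-C8 reaches half of its change at 76% of that stretch. Regarding the sequence of the two breaking bonds, the blind forecast that C6-O5 would change before N2-C8 along the path holds: along the path N2-C8 lags behind C6-O5. The forecast that the path would run in two stages does not hold: along the path the bonds change in one stage.

There remains the height of the climb. The path's own level yields a barrier of 70.4 kcal/mol in electronic energy above the minimum at the reactant end of the path at B3LYP-D3(BJ)/def2-SVP in the gas phase. A single-point energy on the same geometries leads to a barrier of 71.8 kcal/mol in electronic energy above the minimum at the reactant end of the path at ωB97M-V/def2-TZVP//B3LYP-D3(BJ)/def2-SVP in the gas phase. For the size of the barrier, the blind forecast of 52.0 kcal/mol for the barrier in electronic energy above the minimum at the reactant end of the path at B3LYP-D3(BJ)/def2-SVP in the gas phase came out 18.4 kcal/mol too low.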